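Two bonds have to be made in `N#C[C:8]#[N+:1][O-:6].C[N:7](C)/[CH:5]=[CH:3]/C=O>>C[N:7](C)[C@H:5]1[C:8](C#N)=[N:1][O:6][C@@H:3]1C=O`, C8-C5 and O6-C3, and none has to be severed outright. The left-hand partner is a nitrile oxide: a chain of three atoms, C8, N1 and O6, with a triple bond between C8 and N1, a formal positive charge on N1 and a formal negative charge on O6. A cyano group stands on C8. The other partner offers a double bond between C5 and C3. C5 carries one hydrogen and the dimethylamino group, attached through N7; C3 carries one hydrogen and a formyl group. The two ends of the chain, C8 and O6, take up the new bonds, and the two ends of the double bond receive them. C8 joins C5, the carbon bearing N7, and O6 joins C3, the carbon bearing the formyl group. Both partners are then linked at two points, so a ring closes. The product holds a five-membered ring of C5, C8, N1, O6 and C3, with the cyano group on C8, the dimethylamino group on C5 and the formyl group on C3. The formal charges are gone from the product as drawn, where N1 is neutral, doubly bound to C8 and singly bound to O6. C5 and C3 each end up with four different substituents and are drawn as stereocentres. The cyano and formyl groups are carried along unchanged as drawn. At the saddle point five of the six labelled atoms form a ring, N7-C5 lies outside it, and the formyl group is s-cis to the reacting C5-C3 double bond.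

No structure was relaxed in a solvent: each number there rests on single points at the gas-phase geometries and is set against the gas phase; energies are electronic, at B3LYP-D3(BJ)/def2-SVP, the barrier counted from the complex of the two partners; 0.5 kcal/mol or less counts as about the same. The calculation gives a barrier of 23.5 kcal/mol in the gas phase. Acetonitrile lowers the barrier by 2.2 kcal/mol in the conductor-like model and lowers it by 2.2 kcal/mol in SMD. Toluene lowers the barrier by 1.2 kcal/mol in the conductor-like model and lowers it by 0.1 kcal/mol in SMD: the second counts as about the same as in the gas phase. Of the two solvents in the conductor-like model, acetonitrile gives the lower barrier, by 1.0 kcal/mol. The charges are IAO charges. The labelled atoms are C8, N1 and O6 of the chain, C5 and C3 of the double bond, and the amine nitrogen N7; at them C8-C5 and O6-C3 form, C8-N1 drops to a double bond, C5-C3 drops to a single bond, and N1-O6 and N7-C5 are drawn single on both sides. At the transition state the labelled atoms bear 0.28 e less charge, signs aside, than at the reactant end of the path. In every 100 steps computed alike whose labelled atoms bear over 0.10 e less charge, signs aside, at the transition state, acetonitrile in the conductor-like model lowers the barrier in 31, raises it in 33 and leaves it about the same in 36: this step belongs to the 31 with the lower barrier; in SMD acetonitrile lowers this step's barrier.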